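Shown `CO[C:6]#[CH:4].C[BH:8]C>>CO[C:6](=[CH2:4])[B:8](C)C`, the forecaster reasoned that the empty orbital on boron would already interact strongly with the triple bond in the complex of the two molecules.

The step drawn here, read from left to right, is a hydroboration of an alkyne by a free monomeric borane, boron and hydrogen adding to one side over four centres.

Partner A is `[CH:4]#[C:6]OC`, which bears C4 and C6, and partner B is `C[BH:8]C`, which bears H8 and B8. What the drawing itself shows can be stated plainly. C4 is the terminal carbon of the triple bond and carries one hydrogen, while C6 is the internal carbon and carries the methoxy group through its oxygen. B8 carries two methyl groups and H8. Three bonds are at stake in the step as drawn: C6-B8 forms, C4-H8 forms and B8-H8 breaks. In the product C6 bears both boron and the methoxy oxygen, and C4 is a methylene end that has received H8.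

The forecaster reasoned that the four-centre transition state would be reached with modest reorganization. The forecaster argued that the step should be easy from the complex. The forecaster reasoned that the methoxy oxygen would donate into the triple bond and would build negative character on C4. From that donation the barrier should sit lower still than for a plain alkyne. The forecaster pictured an early transition state that would keep the character of the triple bond. At that point C6-B8 was thought to remain beyond its final single-bond length. H8 should still be attached mainly to boron, and C4-H8 should still be long.

The calculation takes up the same questions in turn, beginning with the geometry of the three bonds in the drawing. It locates a saddle point with a single imaginary frequency of 281i cm-1. The path has a single stage. The bond being made to boron comes out with C6-B8 measuring 1.57 Å at the product end of the path and C6-B8 measuring 1.90 Å at the transition state. The forecast of 2.00 Å for C6-B8 is 0.10 Å longer than the calculated value and counts as a hit. The bond that hydrogen is to make on the terminal carbon stands at C4-H8 measuring 1.09 Å at the product end of the path and C4-H8 measuring 2.03 Å at the transition state. The forecast of 1.60 Å for C4-H8 is 0.43 Å shorter than the calculated value. The bond that must break in the same step stands at B8-H8 measuring 1.21 Å at the reactant end of the path and B8-H8 measuring 1.23 Å at the transition state.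

The imaginary mode tells which atoms carry the motion at the saddle point. Of the stretching of the three forming and breaking bonds in the imaginary mode, C6-B8 makes up 50%, and of the stretching of the three forming and breaking bonds in the imaginary mode, C4-H8 makes up 50%. Of the stretching of the three forming and breaking bonds in the imaginary mode, B8-H8 makes up 0%.

Next comes the electronic description of the same structure. By bond order is meant the Wiberg bond order in the IAO basis, by charge the IAO charge, at B3LYP-D3(BJ)/def2-SVP. The structure carries a C6-B8 bond order of 0.43 at the transition state, a C4-H8 bond order of 0.06 and a B8-H8 bond order of 0.84. On that footing, C6-B8 has made 39% of its change in bond order, and C4-H8 has made 6% of its change in bond order. B8-H8 has made 13% of its change in bond order. On average the three forming and breaking bonds stand at 19% of their change in bond order. As to where the transition state stands on the path, the blind forecast that the transition state would be early holds: the transition state is early. For the sequence of events, along the path C4-H8 lags behind C6-B8, and along the path B8-H8 lags behind C6-B8.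

Charge has also moved between the two molecules. Partner A has given up 0.27 e of charge at the transition state, and partner B has taken up 0.27 e of charge at the transition state. On the boron atom the path opens with a charge of 0.19 e on B8 at the reactant end of the path and arrives at a charge of 0.00 e on B8 at the transition state. Of the frontier orbitals, the gap from the HOMO of partner B to the LUMO of partner A at B3LYP-D3(BJ)/def2-SVP, 9.7 eV, is larger than the gap from the HOMO of partner A to the LUMO of partner B at B3LYP-D3(BJ)/def2-SVP, 5.9 eV.

Only now do energies enter the discussion. Barriers are counted from the complex of the two partners; unless something else is named they are given in electronic energy, in the gas phase, at ωB97M-V/def2-TZVP//B3LYP-D3(BJ)/def2-SVP. On the cost of reshaping each partner, the electronic distortion energy of partner A at B3LYP-D3(BJ)/def2-SVP in the gas phase, 6.5 kcal/mol, is smaller than that of partner B, 16.9 kcal/mol. The calculation sets against this an electronic interaction energy of -21.4 kcal/mol between the two distorted partners at the transition state at B3LYP-D3(BJ)/def2-SVP in the gas phase. Over the whole step the calculation has a reaction energy in electronic energy between the minima at the two ends of the path at ωB97M-V/def2-TZVP//B3LYP-D3(BJ)/def2-SVP in the gas phase that comes to -52.6 kcal/mol. For the height of the climb itself, on the geometries optimised at B3LYP-D3(BJ)/def2-SVP, the saddle point's and those of the minima on both sides, the barrier in electronic energy above the complex of the two partners in the gas phase comes to 7.2 kcal/mol at B3LYP-D3(BJ)/def2-SVP, 6.5 kcal/mol at M06-2X/6-31G(d), 4.3 kcal/mol at PBE0-D3(BJ)/def2-TZVP, 6.2 kcal/mol at ωB97X-D/def2-SVP and 7.8 kcal/mol at ωB97M-V/def2-TZVP. The blind forecast of 5.0 kcal/mol for the barrier in electronic energy above the complex of the two partners at ωB97M-V/def2-TZVP//B3LYP-D3(BJ)/def2-SVP in the gas phase lies 2.8 kcal/mol under the calculated value.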